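`[H]/N=[C:3](/C)[C:7](=C)/[N:2]=C(\C)O`

A methyl group and an imine sit on C3, a methylene end sits on C7, and N2 is doubly bonded to a carbon with a methyl and a hydroxyl group: `[H]/N=[C:3](/C)[C:7](=C)/[N:2]=C(\C)O>>[H]/N=[C:3](C)\[N+:2](=C(\C)O)[C-:7]=C`. A class here gathers steps in which the same bonds change; in this step a carbon-nitrogen bond forms and a carbon-carbon bond breaks; its fellow members are steps that start from one molecule, from two public data sets, recomputed here. Membership goes by the changing bonds and by which of them share an atom, not by what else the molecule bears; the largest member has 10 non-hydrogen atoms.

The reactant is a neutral open chain with no formal charges. The imine nitrogen on C3 carries one hydrogen. C7 is the middle atom of the run C3, C7, N2, and its bond to the methylene end is a double bond. The unit on N2 is the imidic acid form of an acetamide. C7-C3 breaks and C3-N2 forms in the same step, so the imine carbon, with all it carries, shifts from C7 onto the neighbouring N2. The product has the new C3-N2 bond: N2 bears C3, C7 and a double bond to the hydroxyl-bearing carbon, with a formal positive charge, and C7 bears N2 and the double bond to the methylene end, with a formal negative charge.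

Both barriers are electronic energies in the gas phase, counted from the minimum at the reactant end of the path, on geometries from B3LYP-D3(BJ)/def2-SVP. +4.2 kcal/mol: by so much this step's barrier moves from B3LYP-D3(BJ)/def2-SVP, 79.5 kcal/mol, to ωB97M-V/def2-TZVP, 83.7 kcal/mol. Its class, 297 steps computed alike, has a median of -1.9 kcal/mol for that change, with eight of ten from -5.2 kcal/mol to +5.7 kcal/mol: this step lies inside that span. The class moves by -1.9 kcal/mol in the median, by less than its allowance; on a single step the median may help or not; what carries over to a next step computed alike is the barrier at B3LYP-D3(BJ)/def2-SVP plus the class's median, with an allowance of 7.6 kcal/mol, as an estimate of the barrier at ωB97M-V/def2-TZVP: in the class itself that held for eight of ten or more of the steps. This step's own barriers, 79.5 kcal/mol at B3LYP-D3(BJ)/def2-SVP and 83.7 kcal/mol at ωB97M-V/def2-TZVP, differ by 4.2 kcal/mol; the sum with the median, 77.6 kcal/mol, is 6.1 kcal/mol off, within the allowance; on this step the median added makes the miss larger, not smaller. The 297 steps counted include this step.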